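How far apart do two kinds of calculation put the barrier of a step like this one, and what do I allow for on a next step of its kind? Let us take it slowly, and look at the groups on the drawn ring to begin with. In `N[c:8]1o[cH:5][c:2](O)[c:1]1O>>N[C:8]12O[CH:5]1[C:2](O)=[C:1]2O`, an amino group sits on C8, one hydrogen on C5, and one hydroxyl group each on C2 and C1. What is called its class here: steps of two public data sets, computed anew, whose bonds form, break and change in order between the same elements and in the same pattern as this one's.

The reactant is a furan carrying three substituents, and its ring has five members: one oxygen and four carbons. Go round it by the labels: C8, then C1, C2, C5, and through the ring oxygen back to C8. C8 bears two heteroatoms, the amino nitrogen and the ring oxygen, while C5 bears the ring oxygen and its hydrogen. The hydroxyl group on C1 stands next to C8, and the one on C2 next to C5. C8 and C5 are not bonded to each other as drawn: the ring oxygen stands between them on one side, C1 and C2 on the other.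

Write the ring with alternating bonds, and C8-C1 and C2-C5 are its two double bonds, with C1-C2 a single bond between them. Now the step. C8-C5 forms, across the ring. C8-C1 drops to a single bond, C2-C5 drops to a single bond, and C1-C2 rises to a double bond. No atom leaves, and the product `NC12OC1C(O)=C2O` is an isomer of the reactant.

That product is bicyclic: a three-membered ring of one oxygen and two carbons shares an edge with a four-membered ring of carbons. The shared edge is the new bond C8-C5, and the hydroxyl groups now stand on the two ends of the double bond C1-C2.

Gas phase, electronic energies, barriers from the minimum at the reactant end of the path; the geometries come from B3LYP-D3(BJ)/def2-SVP. At M06-2X/def2-TZVP this step's barrier is 75.2 kcal/mol, at ωB97M-V/def2-TZVP 74.1 kcal/mol: a move by -1.1 kcal/mol. In its class, 59 steps computed alike, the same change comes to -1.2 kcal/mol in the median and to between -2.1 kcal/mol and -0.6 kcal/mol in eight of ten: this step lies inside that span. In eight of ten or more of these steps the class's median, added to the barrier at M06-2X/def2-TZVP, gave the barrier at ωB97M-V/def2-TZVP to within 0.9 kcal/mol: on a next step of the class computed alike allow for that much. This step's own sum, 74.0 kcal/mol, misses its barrier at ωB97M-V/def2-TZVP by 0.1 kcal/mol: within the allowance; without the median added the miss is 1.1 kcal/mol; this step is itself among the 59 steps counted.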